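`CCC(=O)/[CH:3]=[CH:8]/[CH:2]=[CH:5]\[CH:9]=[C:10]=[O:7]`

A propanoyl group sits on C3, a vinylic carbon at one end of an open chain of six carbons, and the other end of that chain is C10, the ketene carbon, with O7 as its oxygen. The step is drawn as `CCC(=O)/[CH:3]=[CH:8]/[CH:2]=[CH:5]\[CH:9]=[C:10]=[O:7]>>CCC(=O)[C@@H:3]1[CH:8]=[CH:2][CH:5]=[CH:9][C:10]1=[O:7]`. As drawn, from left to right, this step is a six-electron ring closure of a dienylketene to a cyclohexa-2,4-dienone. The reactant is an open-chain molecule with three carbon-carbon double bonds in a row of alternating bonds, the last of them belonging to the ketene unit. The C8-C3 double bond is drawn trans and the C5-C2 double bond cis. The product is a six-membered carbocyclic ketone with two carbon-carbon double bonds in its ring and the propanoyl group as its one substituent. The single new bond is C10-C3, which closes the ring, and no bond breaks outright. C8-C3, C5-C2 and C10-C9 each drop to a single bond. C2-C8 and C9-C5 each rise to a double bond. C3, a doubly bonded carbon in the reactant, is a stereocentre in the product, and it stands there between two carbonyl carbons: that of the propanoyl group and C10, now the ring ketone carbon.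

The class is one in which one molecule becomes another; a single level serves throughout, B3LYP-D3(BJ)/def2-SVP in the gas phase, for geometries and harmonic frequencies too; each reaction energy is the difference between the reactant and the product, each at its lowest located minimum: what the product side has, less what the reactant side has. For this step the calculation gives a reaction energy of -18.5 kcal/mol in electronic energy and of -16.7 kcal/mol with zero-point energy: its correction is +1.8 kcal/mol. The correction is a change in zero-point energy, the energy that every vibration keeps even at absolute zero: no molecule is gained or lost here, so the correction reflects stiffer or softer vibrations, not more or fewer of them. Taking every class together, over 14,077 computed steps in which one molecule becomes another, none larger than 26 non-hydrogen atoms, the median of the corrections is 0.0 kcal/mol and four in five fall between -0.9 kcal/mol and +1.8 kcal/mol; so a step of no known class is estimated by its electronic reaction energy unchanged, with 1.8 kcal/mol as the margin. +1.8 kcal/mol is the median correction of 127 counted steps of this one class; four in five of them lie from +1.6 kcal/mol to +2.3 kcal/mol; this step's own correction lies inside that range. The finer rule puts the reaction energy with zero-point energy of a further step of the class at its electronic reaction energy plus 1.8 kcal/mol, margin 0.5 kcal/mol, as far as that range reaches from the median; it is the correction's spread that the margin measures: how accurate the reaction energy is at this level is another matter. On this step the coarser rule adds nothing: -18.5 kcal/mol against -16.7 kcal/mol computed, 1.8 kcal/mol apart, inside the coarser rule's margin of 1.8 kcal/mol. The class's rule on this step: -18.5 kcal/mol plus 1.8 kcal/mol gives -16.7 kcal/mol, which is the computed value to the tenth; the nearer estimate is the class's.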